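`C/[N:1]=[CH:6]/C.C[C:5](=O)[OH:8]`

In the imine partner, N1 carries a methyl group and C6 carries a methyl group and a hydrogen, and these two atoms are joined by a double bond; in the acid, C5 carries a methyl group and a carbonyl oxygen, and the hydroxyl oxygen O8 is bonded to it. The reaction as drawn is `C/[N:1]=[CH:6]/C.C[C:5](=O)[OH:8]>>C[N:1]([C:5](C)=O)[CH:6](C)[OH:8]`. Read from these structures, N1-C5 forms, C6-O8 forms, C5-O8 breaks, and C6-N1 drops to a single bond. The hydroxyl oxygen O8 thus leaves C5 and ends on C6, while the acetyl unit ends on N1. At the saddle point the reacting atoms N1, C5, O8 and C6 form a ring of four atoms.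

The drawing shows which bonds change; it shows neither the height of the barrier nor how that height depends on the level of theory. The saddle point and the minima on both sides were optimised at B3LYP-D3(BJ)/def2-SVP, and every other level discussed here is a single point on those geometries. The level is B3LYP-D3(BJ)/def2-SVP in the gas phase and the energies are given in electronic energy, unless something else is named; a barrier is counted from the separated molecules. What does the dispersion term contribute to this one barrier? And how far does the number differ at M06-2X/def2-TZVP and at ωB97M-V/def2-TZVP?

Taking the dispersion term on its own, at B3LYP-D3(BJ)/def2-SVP, in electronic energy, the D3(BJ) dispersion term lowers the barrier, counted from the separated molecules, by 6.7 kcal/mol. For the first of the two remaining levels, set against B3LYP-D3(BJ)/def2-SVP, M06-2X/def2-TZVP//B3LYP-D3(BJ)/def2-SVP raises the barrier, counted from the separated molecules, by 5.8 kcal/mol, both in electronic energy in the gas phase. For the second, set against B3LYP-D3(BJ)/def2-SVP, ωB97M-V/def2-TZVP//B3LYP-D3(BJ)/def2-SVP raises the barrier, counted from the separated molecules, by 3.5 kcal/mol, both in electronic energy in the gas phase.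

As for the barriers themselves, on the geometries optimised at B3LYP-D3(BJ)/def2-SVP, the saddle point's and those of the minima on both sides, the barrier in electronic energy above the separated molecules in the gas phase comes to 48.4 kcal/mol at B3LYP-D3(BJ)/def2-SVP, 55.1 kcal/mol at B3LYP/def2-SVP, 54.2 kcal/mol at M06-2X/def2-TZVP and 52.0 kcal/mol at ωB97M-V/def2-TZVP.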